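`C[N+:3](C)([CH2:6][CH3:8])[CH-:9]c1ccc(F)cc1`

The bonds to be made and broken run between the named atoms H8, C8, C9, C6 and N3 of the reaction as drawn, `C[N+:3](C)([CH2:6][CH3:8])[CH-:9]c1ccc(F)cc1>>[CH2:8]=[CH2:6].C[N:3](C)[CH2:9]c1ccc(F)cc1`. The step drawn here, read from left to right, is an alpha',beta elimination of a free ammonium ylide over five centres, the ylide carbon taking the beta hydrogen, giving an alkene and a tertiary amine. The reactant `[CH3:8][CH2:6][N+:3](C)(C)[CH-:9]c1ccc(F)cc1` is a neutral molecule that carries two formal charges as drawn: N3 bears the positive charge, and C9, bonded directly to N3, bears the negative one. Besides C9, N3 carries two methyl groups and an ethyl group, which is attached through its methylene carbon C6. C8 is the methyl end of that ethyl group, and H8 is one of its three hydrogens. C9 bears one hydrogen and a benzene ring, with a fluorine on the ring carbon para to C9. Along the chain H8, C8, C6, N3, C9, the hydrogen and the ylide carbon stand four bonds apart. In the step, H8-C8 breaks and H8-C9 forms. C6-N3 breaks, and C8-C6 rises to a double bond. One molecule gives two. In the alkene `[CH2:8]=[CH2:6]`, C6 and C8 are the two methylene ends of the new double bond. In the amine `C[N:3](C)[CH2:9]c1ccc(F)cc1`, C9 bears the former H8 as its second hydrogen, and neither C9 nor N3 carries a formal charge. B3LYP-D3(BJ)/def2-SVP for energies, geometries and harmonic frequencies alike, an ideal gas at 298.15 K and 1 atm; in this class one molecule passes through the saddle point, and barriers count from the reactant at its lowest located minimum. A Gibbs free energy of activation adds to the electronic barrier the changes in zero-point energy, thermal enthalpy and, times minus the temperature, entropy. This step's barrier goes from 7.5 kcal/mol in electronic energy to 4.6 kcal/mol in free energy: by -2.9 kcal/mol. The class is counted over 35 steps: their median correction is -2.9 kcal/mol, and four in five of them fall between -4.2 kcal/mol and -1.5 kcal/mol; the step told here lies inside that range. Taking 2.9 kcal/mol off the electronic barrier of each of these steps gave the one in free energy to within 1.4 kcal/mol in at least four cases in five: the margin to keep. Here: 7.5 kcal/mol less 2.9 kcal/mol leaves 4.6 kcal/mol, against 4.6 kcal/mol computed: 0.0 kcal/mol apart, inside the margin. With the geometries unchanged, a better level, ωB97M-V/def2-TZVP, gives this step an electronic barrier of 17.4 kcal/mol.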